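Two bonds have to be made in `CC(C)C[C:6]([C:9](C)=[O:7])=[C:1]=[O:8].CO[C:2]#[CH:10]>>CO[c:2]1[c:1](=[O:8])[c:6](CC(C)C)[c:9](C)[o:7][cH:10]1`: O7-C10 and C1-C2. Between the two sides, no pair of bonded atoms comes apart. On the left, C9 is double-bonded to O7, C6 is double-bonded to C1, and C1 carries O8. Also on the left, C2 bears the methoxy group and is triple-bonded to C10, which bears the hydrogen. So O7-C9 drops to a single bond, C6-C1 drops to a single bond, and C9-C6 rises to a double bond. C10-C2 drops to a double bond. The ring we draw in the product has six atoms: C2, C1, C6, C9, O7 and C10. As drawn, from left to right, this step is a [4+2] cycloaddition of an alpha-oxoketene with an alkyne to a 4H-pyran-4-one.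

The saddle point and the minima on both sides are optimised at B3LYP-D3(BJ)/def2-SVP, and each other level is a single point on those geometries. That leaves us three questions for the board. How high is the saddle point at each level? What reaction energy does each level give? How far does each level differ from the geometry's own?

Unless something else is named, an energy here is an electronic energy at B3LYP-D3(BJ)/def2-SVP in the gas phase, and a barrier is counted from the separated molecules. The calculation gives a 20.8 kcal/mol barrier in electronic energy above the separated molecules at B3LYP-D3(BJ)/def2-SVP in the gas phase. Beside it we write a 24.5 kcal/mol barrier in electronic energy above the separated molecules at B3LYP/6-31G(d)//B3LYP-D3(BJ)/def2-SVP in the gas phase. The next line on the board carries a 20.3 kcal/mol barrier in electronic energy above the separated molecules at PBE0-D3(BJ)/def2-SVP//B3LYP-D3(BJ)/def2-SVP in the gas phase. The closing line carries a 29.6 kcal/mol barrier in electronic energy above the separated molecules at M06-2X/def2-TZVP//B3LYP-D3(BJ)/def2-SVP in the gas phase.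

Now we turn to the other end of the step, `COc1coc(C)c(CC(C)C)c1=O`. For the geometry's own level we note a reaction energy of -67.4 kcal/mol in electronic energy between the separate, relaxed molecules of the two sides at B3LYP-D3(BJ)/def2-SVP in the gas phase. In the same order, we write down a reaction energy of -62.5 kcal/mol in electronic energy between the separate, relaxed molecules of the two sides at B3LYP/6-31G(d)//B3LYP-D3(BJ)/def2-SVP in the gas phase. Next comes a reaction energy of -75.0 kcal/mol in electronic energy between the separate, relaxed molecules of the two sides at PBE0-D3(BJ)/def2-SVP//B3LYP-D3(BJ)/def2-SVP in the gas phase. The closing entry is a reaction energy of -60.9 kcal/mol in electronic energy between the separate, relaxed molecules of the two sides at M06-2X/def2-TZVP//B3LYP-D3(BJ)/def2-SVP in the gas phase.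

We return to the saddle point and put each level beside the geometry's own. Going from B3LYP-D3(BJ)/def2-SVP to B3LYP/6-31G(d)//B3LYP-D3(BJ)/def2-SVP, in electronic energy in the gas phase, raises the barrier, counted from the separated molecules, by 3.7 kcal/mol. On the next line, going from B3LYP-D3(BJ)/def2-SVP to PBE0-D3(BJ)/def2-SVP//B3LYP-D3(BJ)/def2-SVP, in electronic energy in the gas phase, moves the barrier, counted from the separated molecules, by 0.5 kcal/mol, which counts as about the same. On the closing line, going from B3LYP-D3(BJ)/def2-SVP to M06-2X/def2-TZVP//B3LYP-D3(BJ)/def2-SVP, in electronic energy in the gas phase, raises the barrier, counted from the separated molecules, by 8.8 kcal/mol.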